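Start with what the forecaster could see, and what it could not. It had the structures, the bonds that change, the level and the medium. It had no number from the calculation. You stand in that place now. Take the step as drawn: `C[N+:9](=[CH2:8])[N-:6]C(=O)C(F)(F)F.C/[CH:4]=[CH:1]\[N+](=O)[O-]>>C[N:9]1[CH2:8][C@H:1]([N+](=O)[O-])[C@H:4](C)[N:6]1C(=O)C(F)(F)F`. The step drawn here, read from left to right, is a 1,3-dipolar cycloaddition of an azomethine imine to an alkene. Partner A is `[CH2:8]=[N+:9](C)[N-:6]C(=O)C(F)(F)F`, which bears N6, C8 and N9, and partner B is `C/[CH:4]=[CH:1]\[N+](=O)[O-]`, which bears C1 and C4.

Read the structures with me. In partner A, N9 bears the positive charge, a methyl group and a double bond to the methylene carbon C8, while N6 bears the negative charge and the trifluoroacetyl group. In partner B, C1 carries the nitro group and C4 carries a methyl group. Which bonds must form? C8-C1 forms, and N6-C4 forms. C8-N9 drops to a single bond, and C1-C4 drops to a single bond. The product is a five-membered ring holding both nitrogens.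

What did the forecaster make of this? It reasoned that the nitro group would make the alkene strongly electron-poor. It expected the carbon remote from the nitro group to be the most electrophilic. The forecaster expected N6-C4 to be the shorter forming bond at the transition state. It reasoned that C8-C1 would lag because the nitro group would be stabilising negative charge on C1. How high should the climb be? The forecaster argued that a strongly electron-poor alkene and a fairly nucleophilic dipole should make the addition facile. Where should the transition state sit? The forecaster reasoned that the forming bonds would still be long and that the reaction would release much energy. The forecaster concluded that the transition state would be central.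

Now turn to the calculation and go to the endo transition state. The optimised structure has C8-C1 at 2.24 Å at the transition state. The forecast of 2.40 Å for C8-C1 proved 0.16 Å too long. At the nitrogen end you find N6-C4 at 2.16 Å. The forecast of 2.10 Å for N6-C4 proved 0.06 Å too short, which counts as a hit. For scale, compare C8-C1 at 1.54 Å at the product end of the path and N6-C4 at 1.48 Å.

How far have these bonds come? A word on terms: charges are IAO charges and bond orders are Wiberg bond orders in the IAO basis, at B3LYP-D3(BJ)/def2-SVP. The saddle point carries a bond order of 0.32 for C8-C1 at the transition state and a bond order of 0.34 for N6-C4. The two bonds drawn double in the reactants stand at a bond order of 1.46 for C8-N9 and a bond order of 1.42 for C1-C4. C8-C1 has made 32% of its change in bond order, and N6-C4 has made 35% of its change in bond order. The two forming bonds have made 34% of their change in bond order on average. The blind forecast that the transition state would be central does not hold: this is an early transition state. Along the path the bonds change in one stage.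

Which orbital pair lies closer? The gap from the HOMO of partner A to the LUMO of partner B at B3LYP-D3(BJ)/def2-SVP, 4.3 eV, is smaller than the gap from the HOMO of partner B to the LUMO of partner A at B3LYP-D3(BJ)/def2-SVP, 5.6 eV.

What does the climb cost? Energies are given in electronic energy at M06-2X/def2-TZVP//B3LYP-D3(BJ)/def2-SVP in the gas phase and a barrier is counted from the separated molecules, unless something else is named. Begin with the deformation of the two partners. The electronic distortion energy of partner A at B3LYP-D3(BJ)/def2-SVP in the gas phase, 13.5 kcal/mol, is larger than that of partner B, 10.4 kcal/mol. Against it stands an electronic interaction energy of -22.9 kcal/mol between the two distorted partners at the transition state at B3LYP-D3(BJ)/def2-SVP in the gas phase. Over the whole step the calculation gives a reaction energy of -44.4 kcal/mol at M06-2X/def2-TZVP//B3LYP-D3(BJ)/def2-SVP in the gas phase, in electronic energy, between the separate, relaxed molecules of the two sides.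

How high is the saddle point? Level after level on the same structures (the saddle point and the minima on both sides, from B3LYP-D3(BJ)/def2-SVP), the barrier in electronic energy above the separated molecules in the gas phase reads 7.0 kcal/mol at B3LYP-D3(BJ)/def2-TZVP, 5.5 kcal/mol at PBE0-D3(BJ)/def2-TZVP and 8.5 kcal/mol at M06-2X/def2-TZVP. The blind forecast of 13.0 kcal/mol for the barrier in electronic energy above the separated molecules at M06-2X/def2-TZVP//B3LYP-D3(BJ)/def2-SVP in the gas phase proved 4.5 kcal/mol too high.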